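As drawn, the step is this: `s1c([C@H](N2CCCCC2)c2c3c(cc[c:2]2[O-:8])ccc(OC)c3)ccc1.[CH3:5][Cl:1]>>C1CCN([C@H](c2[c:2]([O:8][CH3:5])ccc3c2cc(cc3)OC)c2sccc2)CC1.[Cl-:1]`. The reacting oxygen, O8, carries the negative charge and sits on C2 of a naphthalene ring. The ring carbon next to C2 bears a carbon that holds a thiophene ring, a piperidine nitrogen and one hydrogen, and the other ring of the naphthalene bears a methoxy group. On the other partner, C5 is a methyl carbon with Cl1 attached and nothing else besides its three hydrogens.

In kind, the step is an SN2 attack on an alkyl halide by an aryloxide. O8-C5 is the new bond and C5-Cl1 breaks. How high is the barrier of this step? In which kind of energy is that height quoted, and from which zero is it counted?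

From here on, energies are gas-phase electronic energy, counted from the isolated molecules, except where stated. OrbMol v2 (a neural network potential) gave the energies and structures. The bare figure for the step is a 7.7 kcal/mol barrier, in electronic energy, above the separated molecules. The barrier belongs to a single starting conformer.

What becomes of that figure in free energy? Soft vibrations get special handling here: after Grimme, each vibration has an entropy between that of a harmonic oscillator and that of a free rotor, the softer the vibration the closer to the rotor, while zero-point energy and enthalpy stay harmonic. On the scale of free energy (298 K, 1 atm, Grimme's treatment of low modes), the barrier counted from the separate molecules is 11.9 kcal/mol above its value in electronic energy. The step then stands at a 19.6 kcal/mol barrier, in free energy, above the separate molecules.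

And where does the count begin: with the two molecules apart, or with the two partners held together as a pair? For the pair, the computation returns a 17.1 kcal/mol barrier, in electronic energy, above the partners' complex. From the two partners' complex the electronic barrier is 9.4 kcal/mol higher than from the isolated molecules. The free-energy counterpart is an 18.1 kcal/mol barrier, in free energy, above the complex of both partners. The potential approximates ωB97M-V with def2-TZVPD.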